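Start with the drawing, `C=[CH:7][CH2:2]/[N:3]=[CH:1]\[CH3:4]>>[N:3]([CH:1]=[CH2:4])=[CH2:2].C=[CH2:7]`, and look at what sits on the reacting atoms. N3 is double-bonded to C1 and singly bonded to C2, a methylene group. C1 carries C4, a methyl group, and H4 is one of its hydrogens. C2 is joined to C7, a vinyl carbon. Which bonds must change to reach `[CH2:4]=[CH:1][N:3]=[CH2:2]` and `C=[CH2:7]`? C7-H4 forms, while C4-H4 and C2-C7 break. C1-N3 drops to a single bond, C4-C1 rises to a double bond, and C2-N3 rises to a double bond. The transition state has a ring of six atoms: H4, C4, C1, N3, C2 and C7.

What would you expect from these structures alone? The forecaster reasoned that the methyl hydrogen and the plain carbon-carbon bond were unactivated groups, but it was mistaken about the hydrogen, which is α to the imine and so activated. It concluded that the step would be intrinsically demanding. The forecaster thought that hydrogen would move easily. It expected C7-H4 to change before C2-C7 along the path. The forecaster assumed that the conjugated product would leave the reaction close to thermoneutral. It therefore expected a central transition state. It expected one stage with no intermediate.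

Now you can walk the path. The level is B3LYP-D3(BJ)/def2-SVP in the gas phase and the energies are given in electronic energy, unless something else is named; a barrier is counted from the minimum at the reactant end of the path. The bond orders are of Wiberg's kind, in the IAO basis and the charges are IAO charges. Look at the three bonds C7-H4, C4-H4 and C2-C7: at 4% of the stretch of the path in which the bonds change the electronic energy at B3LYP-D3(BJ)/def2-SVP in the gas phase is 19.4 kcal/mol above the minimum at the reactant end of the path, with C7-H4 at 1.93 Å (bond order 0.05), C4-H4 at 1.11 Å (0.88), C2-C7 at 1.61 Å (0.96).

Where does the transition state lie? The transition state lies at 43% of the stretch of the path in which the bonds change. As for how the bond changes stand there, the blind forecast that the transition state would be central does not hold: judged by how far the bond changes have come at the transition state, 65% on average (under 40% early, over 60% late), the transition state is late; the per cent of the stretch says where it lies on the way, which is another measure. How high is it? You get a 70.2 kcal/mol barrier in electronic energy above the minimum at the reactant end of the path at ωB97M-V/def2-TZVP//B3LYP-D3(BJ)/def2-SVP in the gas phase. The path itself carries a 61.7 kcal/mol barrier in electronic energy above the minimum at the reactant end of the path at B3LYP-D3(BJ)/def2-SVP in the gas phase. The blind forecast of 41.0 kcal/mol for the barrier in electronic energy above the minimum at the reactant end of the path at B3LYP-D3(BJ)/def2-SVP in the gas phase came out 20.7 kcal/mol too low.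

Do the bonds change together or one after the other? Along the path C4-H4 and C7-H4 change together. Now the carbon-carbon bond: the blind forecast that C7-H4 would change before C2-C7 along the path holds: along the path C2-C7 lags behind C7-H4. The forecast that the path would run in one stage holds: along the path the bonds change in one stage.

Return to C7-H4, C4-H4 and C2-C7: at 99% of the stretch of the path in which the bonds change the electronic energy at B3LYP-D3(BJ)/def2-SVP in the gas phase is 41.0 kcal/mol above the minimum at the reactant end of the path, with C7-H4 at 1.09 Å (bond order 0.92), C4-H4 at 2.12 Å (0.03), C2-C7 at 2.41 Å (0.09). The point at 99% of that stretch is not the path's end: its energy stands 16.7 kcal/mol above the minimum at the product end of the path. The calculation gives a reaction energy of 24.3 kcal/mol in electronic energy between the minima at the two ends of the path at B3LYP-D3(BJ)/def2-SVP in the gas phase. At this level and between these minima, the reaction is more uphill than the forecaster's guess of close to thermoneutral.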